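Notes to self on this one. Start at the reactant end of the path, with every bond still as drawn on the left of the arrow: `O=[C:9]=[CH:2]/[CH:1]=[C:6](/c1cccnc1)[CH:3]=[CH2:8]>>O=[C:9]1[CH2:8][CH:3]=[C:6](c2cccnc2)[CH:1]=[CH:2]1`. As drawn, from left to right, this step is a six-electron ring closure of a dienylketene to a cyclohexa-2,4-dienone.

The reactant is an open chain of six carbons, C9, C2, C1, C6, C3 and C8 in that order, with three carbon-carbon double bonds strung along it. At one end sits the ketene: C9 carries the oxygen and is double-bonded to C2, which has one hydrogen. C1 also has one hydrogen, and it is joined to C2 by a single bond and to C6 by a double bond. C6 holds no hydrogen. It bears the pyridine ring, bound through a ring carbon two bonds away from the ring nitrogen, and it also bears the vinyl group, made up of C3 and C8. C3 has one hydrogen, and C8 is a methylene end.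

Now the product. C9-C8 forms, so the two ends of the chain join and a six-membered ring closes, with all six chain carbons as its members. That is the one new bond, and nothing breaks. The rest is a shift of double bonds around the new ring. C2-C1 rises to a double bond. C6-C3 rises to a double bond. C9-C2 drops to a single bond, C1-C6 drops to a single bond, and C3-C8 drops to a single bond.

What the atoms bear at the end: C9 is now a ketone carbon, with its carbon-oxygen double bond as drawn on the left and with C2 and C8 as its ring neighbours. C8 is a ring methylene holding the same two hydrogens, and no hydrogen changes its carbon. The two atoms of the new bond carry nothing beyond that oxygen on C9 and those hydrogens on C8. The pyridine ring stays on C6, two bonds from C8 along the chain and three bonds from C9.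

How far a bond has come means the share that it has made of its change in Wiberg bond order between the path's two ends; energies are electronic, at B3LYP-D3(BJ)/def2-SVP, in the gas phase, counted from the minimum at the reactant end of the path. The barrier comes to 6.9 kcal/mol, the reaction energy to -27.9 kcal/mol. The saddle point in numbers: C9-C8 2.20 Å (bond order 0.28). 28%: so far the forming bond has come at the saddle point; over 94 steps of the class, computed alike, the median is 28%, and the middle eight tenths run from 25% to 29%: this step lies at that median. Cut in two at their median reaction energy, -28.2 kcal/mol, these steps stand so: the more downhill half has its saddle points at a median of 27%, the other half at 28%: within a point of each other: in this class the two halves do not part; this step is of the less downhill half. Its class beside two others computed alike, in the order of their median reaction energies; each gives that median and the median of how far the bonds have come at the saddle points: 222 steps of the kind a diimide reduction of an alkene: -71.4 kcal/mol, 21%; this step's own class, 94 steps: -28.2 kcal/mol, 28%; 58 steps of the kind a 1,5-electrocyclisation of a vinyldiazo compound to a 3H-pyrazole: -2.4 kcal/mol, 41%. Within 3 points of the median of this step's class: there lie eight of ten or more of its steps, and so much a next step of the class has to allow for. At the more reliable ωB97M-V/def2-TZVP the median reaction energy for the 1,5-electrocyclisation of a vinyldiazo compound to a 3H-pyrazole would be about -9 kcal/mol in place of -2.4 kcal/mol.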